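A: The forecaster had the two drawn structures, `[H]/N=[C:7](/C)[C@H:4](O)[C:2](=[O:8])O` and `[H]/N=C(/C)O/C(O)=C/O`, the list of bonds that change, and the method to be used. It had no geometry, no energy and no bond order.

B: What do the drawings say on their own?

A: C7 is the imine carbon and carries the methyl group. In the reactant it is attached to C4, the carbon that bears a hydroxyl group. In the product it is attached to O8, the former carbonyl oxygen of the acid. C7-O8 forms and C4-C7 breaks. The reacting atoms C4, C2, O8 and C7 form a ring of four atoms at the transition state.

B: And how did the reasoning go from there?

A: The forecaster reasoned that a shift through such a small ring is intrinsically difficult. It thought that the migrating carbon would have to keep partial bonding to two centres at once. The substituents were expected to help only a little. The forecaster judged the step to be endothermic, and it concluded that the barrier should be high.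

B: What about the look of the saddle point?

A: The forecaster inferred from the same endothermic picture that the transition state should be late. The breaking bond was expected to be well stretched, and the forming bond was expected to be already fairly short.

B: Then geometry first. How long is the new bond at the saddle point?

A: The optimised structure has a C7-O8 distance of 1.90 Å at the transition state, against a C7-O8 distance of 1.40 Å at the product end of the path. The blind forecast of 1.95 Å for C7-O8 at the transition state is 0.05 Å longer than the calculated value and counts as a hit.

B: And the bond that goes?

A: It starts from a C4-C7 distance of 1.56 Å at the reactant end of the path and the saddle point shows a C4-C7 distance of 2.26 Å at the transition state. On this length, the forecast of 2.10 Å for C4-C7 is 0.16 Å shorter than the calculated value.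

B: Lengths are one measure of progress. Are there bond orders?

A: Yes, with a convention: charges are IAO charges and bond orders are Wiberg bond orders in the IAO basis, at B3LYP-D3(BJ)/def2-SVP. In the calculation C7-O8 stands at 37% of its change in bond order at the transition state, while C4-C7 stands at 73% of its change in bond order.

B: What of the two bonds within the ring that merely change order?

A: The saddle point has a bond order of 1.31 for C4-C2 and a bond order of 1.32 for C2-O8.

B: And the mean over the forming and breaking pair?

A: The two forming and breaking bonds have made 55% of their change in bond order on average. Regarding the position along the path, the blind forecast that the transition state would be late does not hold: this is a central transition state.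

B: Now the energy. Counted how?

A: For the energies, barriers are counted from the minimum at the reactant end of the path; unless something else is named they are given in electronic energy, in the gas phase, at ωB97M-V/def2-TZVP//B3LYP-D3(BJ)/def2-SVP. The product end lies at a reaction energy of 25.3 kcal/mol in electronic energy between the minima at the two ends of the path at ωB97M-V/def2-TZVP//B3LYP-D3(BJ)/def2-SVP in the gas phase.

B: How high is the climb?

A: The calculation finds a barrier in electronic energy above the minimum at the reactant end of the path at ωB97M-V/def2-TZVP//B3LYP-D3(BJ)/def2-SVP in the gas phase that comes to 72.1 kcal/mol. The blind forecast of 48.0 kcal/mol for the barrier in electronic energy above the minimum at the reactant end of the path at ωB97M-V/def2-TZVP//B3LYP-D3(BJ)/def2-SVP in the gas phase lies 24.1 kcal/mol under the calculated value.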